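`[CH:9]#[N+:4][S-:5].C[C:3](C)=[CH:2]c1cccnc1`

Two methyl groups sit on C3 of the alkene `C[C:3](C)=[CH:2]c1cccnc1`, while C2 at the other end of its double bond carries one hydrogen and a pyridine ring, joined through the ring carbon beta to the ring nitrogen. In the nitrile sulfide `[CH:9]#[N+:4][S-:5]`, the three atoms C9, N4 and S5 form a chain: C9 at one end carries a single hydrogen, N4 in the middle bears the formal positive charge, and S5 at the other end bears the formal negative charge. The reaction as drawn is `[CH:9]#[N+:4][S-:5].C[C:3](C)=[CH:2]c1cccnc1>>C[C:3]1(C)[S:5][N:4]=[CH:9][C@@H:2]1c1cccnc1`. As drawn, from left to right, this step is a 1,3-dipolar cycloaddition of a nitrile sulfide to an alkene. C9 bonds to C2 and S5 bonds to C3, and these two new bonds, C9-C2 and S5-C3, close a ring of five atoms: C3, S5, N4, C9 and C2. C2-C3 drops to a single bond. C9-N4, drawn triple in the nitrile sulfide, is drawn double in the product `C[C:3]1(C)[S:5][N:4]=[CH:9][C@@H:2]1c1cccnc1`, which carries no formal charges. In that product, C3 bears S5, C2 and the two methyl groups, and C2 bears C9, C3, the pyridine ring and one hydrogen, with its configuration drawn as defined. As its zero a barrier has the separated molecules; the level is B3LYP-D3(BJ)/def2-SVP throughout, and the kind of energy is electronic; every structure stays as optimised in the gas phase; a solvent model changes the energy alone. For this step a barrier of 5.2 kcal/mol in the gas phase stands beside one of 8.0 kcal/mol in a conductor-like polarizable continuum model of acetonitrile: a change of +2.8 kcal/mol. Taking the 570 counted steps of the class together, the shift of the barrier has +2.6 kcal/mol as its median and +1.7 kcal/mol to +4.4 kcal/mol as the span of eight in ten; this step belongs to those counted and lies within that span. For a further step that belongs to this class, add 2.6 kcal/mol to the value in the gas phase, and the result estimates that step's barrier in the conductor-like model of acetonitrile, in most cases within 1.8 kcal/mol, the span's greatest distance from the median; the margin takes up the spread of the shift: how near a continuum model comes to a real solvent is another matter; with 1.8 kcal/mol of margin on 2.6 kcal/mol, eight cases of ten share the sign of the shift, while its size runs from +1.7 kcal/mol to +4.4 kcal/mol. With this step's own numbers the rule reads 5.2 kcal/mol plus 2.6 kcal/mol, or 7.8 kcal/mol, and the calculation in the conductor-like model of acetonitrile has 8.0 kcal/mol; the two lie 0.2 kcal/mol apart, inside the margin; had nothing been added, 2.8 kcal/mol would lie between the two.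

How often such an estimate holds was counted on some computed cases of the class; for further cases it may hold less often.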